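`CC(C)(C)NS(=O)(=O)c1cc(C(=O)NCc2ccc(F)cc2)c(O)c(OC[CH:9]=[CH2:8])[c:5]1`

How high is the barrier when the aryl radical at C5 reaches for C8 of its own allyl group? I write the step down: `CC(C)(C)NS(=O)(=O)c1cc(C(=O)NCc2ccc(F)cc2)c(O)c(OC[CH:9]=[CH2:8])[c:5]1>>CC(C)(C)NS(=O)(=O)c1cc(C(=O)NCc2ccc(F)cc2)c(O)c2[c:5]1[CH2:8][CH:9]CO2`. The drawing shows an attack of an aryl radical on an allyl group that makes a six-membered ring.

I list the bonds. C8-C5 is the new bond. C8-C9 becomes a single bond. I find no bond that breaks in the drawing.

Now the neighbours. C5 lies in the benzene ring between the carbon bearing the sulfonamide group and the carbon bearing the allyl oxygen. That oxygen links through a methylene group to C9, and C8 is the terminal methylene of the double bond. Further round the ring stand a hydroxyl group and an amide carrying a fluorobenzyl group. In the product, C9 carries the unpaired electron, and the new ring holds the oxygen, that methylene, C9, C8, C5 and the ring carbon bearing the oxygen.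

Two questions come before any energy. How close are C5 and C8 in the transition structure? How far has C8-C9 stretched there?

I turn to the saddle point. The calculation yields C8-C5 of length 2.35 Å in the transition state, beside C8-C9 measuring 1.34 Å at the transition state. I set that second bond against its other two structures: C8-C9 measuring 1.32 Å at the reactant end of the path and C8-C9 measuring 1.49 Å at the path's end. The new bond comes out with a C8-C5 distance of 1.51 Å at the end of the path.

Now the energies, and one convention first: the measure is gas-phase electronic energy, from the minimum at the start of the path. Coordinates and energies were produced by a neural network potential, OrbMol v2. I commit to the answer: the step has a 4.4 kcal/mol barrier. Where does the step finish? It closes with a reaction energy of -36.5 kcal/mol from one end of the path to the other. The path began from a single initial conformer. The potential imitates ωB97M-V/def2-TZVPD.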